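In `[N-:6]=[N+:3]=[O:9]` three atoms stand in a row: the terminal nitrogen N6 carries the formal negative charge, the middle nitrogen N3 the positive one, and O9 closes the chain at the other end. In `O=C(Oc1ccccc1)[CH:8]=[CH2:5]` the alkene consists of a methylene end, C5, and a carbon with one hydrogen, C8. C8 bears the ester carbonyl, and the ester's singly bonded oxygen is bound to a phenyl ring. The product `O=C(Oc1ccccc1)[C@@H:8]1[O:9][N:3]=[N:6][CH2:5]1` is a ring of five atoms as drawn, in which O9 is attached to C8 and N6 to C5. Two bonds form: O9-C8 closes at the carbon next to the ester group, and N6-C5 closes at the methylene end. The alkene bond C8-C5 drops to a single bond, and so does N3-O9. The reacting atoms make up a ring of five at the transition state, and the acrylate unit is s-cis there.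

The drawn structures leave several things open. Where along the path does the transition state lie? How far has each of the two new bonds come at that place? Do the bond changes run in one stage or in several? How high is the barrier?

Two conventions are needed for the answers. For the bonds, the charges are IAO charges and the bond orders are of Wiberg's kind, in the IAO basis. For the energies, what follows is electronic energy at B3LYP-D3(BJ)/def2-SVP in the gas phase wherever nothing else is named, with each barrier counted from the complex of the two partners.

The place to look at on the way from the reactant end is the top of the profile. The things to read there are the two ring-closing distances and their bond orders. In the calculation, the transition state lies at 48% of the stretch of the path in which the bonds change. In the optimised structure, at 48% of the stretch of the path in which the bonds change the electronic energy at B3LYP-D3(BJ)/def2-SVP in the gas phase is 28.4 kcal/mol above the complex of the two partners, with O9-C8 at 2.11 Å (bond order 0.32), N6-C5 at 1.91 Å (0.50). As for the two new bonds at this place, N6-C5 is further along than O9-C8 at the transition state. On the question of position, judged by how far the bond changes have come, the transition state is central. On the question of stages, along the path the bonds change in one stage.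

The height of the profile is then fixed. The path's own level yields a barrier of 28.4 kcal/mol in electronic energy above the complex of the two partners at B3LYP-D3(BJ)/def2-SVP in the gas phase. A single-point energy on the same geometry yields a barrier of 32.4 kcal/mol in electronic energy above the complex of the two partners at ωB97M-V/def2-TZVP//B3LYP-D3(BJ)/def2-SVP in the gas phase.

What remains is the product end of the stretch. There the things to read are the two ring-closing distances, their bond orders, and the energy that is left above the starting complex. Near the end of the path, at 99% of the stretch of the path in which the bonds change the electronic energy at B3LYP-D3(BJ)/def2-SVP in the gas phase is 5.0 kcal/mol above the complex of the two partners, with O9-C8 at 1.56 Å (bond order 0.85), N6-C5 at 1.50 Å (0.96).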